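The 3-chlorophenyl member: `FC(F)(F)[C:3]1=[C:7](C(F)(F)F)[C@@:8]2(c3cccc(Cl)c3)O[C@@H:6]1[CH:1]=[CH:4]2>>FC(F)(F)[c:3]1[c:7](C(F)(F)F)[c:8](-c2cccc(Cl)c2)o[cH:6]1.[CH:4]#[CH:1]`. The difluoromethyl member: `FC(F)[C@@:8]12O[C@@H:6]([CH:1]=[CH:4]1)[C:3](C(F)(F)F)=[C:7]2C(F)(F)F>>FC(F)[c:8]1o[cH:6][c:3](C(F)(F)F)[c:7]1C(F)(F)F.[CH:4]#[CH:1]`. As drawn, from left to right, either reaction is a retro-Diels-Alder loss of an alkyne from a 7-oxanorbornadiene to a furan.

Same in both: the bicyclic core. C8 and C6 are the bridgeheads, linked through the bridging oxygen and through two carbon bridges. One bridge is C7-C3, a double bond as drawn, with a trifluoromethyl group on each of its carbons. The other is C1-C4, also a double bond as drawn, with a hydrogen on each carbon. C6 carries a hydrogen too.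

The bond changes are shared as well. Two bonds break: C8-C4 and C6-C1. As drawn, no bond forms between atoms that were unbonded. C1-C4 leaves as the triple bond of acetylene. The oxygen, C6, C3, C7 and C8 stay joined in a ring. That ring has five atoms and is the furan. In a Kekulé drawing of it, C8-C7 rises to a double bond, C3-C6 rises to a double bond, and C7-C3 drops to a single bond.

The one change between the two is the group on C8: an aryl ring with a chlorine meta to the carbon attached to C8 in the 3-chlorophenyl member, a carbon with two fluorines and a hydrogen in the difluoromethyl member. C8 is one end of the breaking bond C8-C4, putting the group directly on a reacting atom. Each member gives acetylene and a furan with its own group on C8, next to the ring oxygen.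

No structure is optimised anew in the solvent model: the geometries are the gas-phase ones; gaps of 1.0 kcal/mol or less are left uncalled; every barrier below is an electronic energy at B3LYP-D3(BJ)/def2-SVP; either member's barrier starts from the reactant at its lowest located minimum. In the gas phase, the 3-chlorophenyl member has a barrier of 34.0 kcal/mol and the difluoromethyl member one of 37.0 kcal/mol; between the two lies a gap of 3.0 kcal/mol, the 3-chlorophenyl member being the lower. In a conductor-like polarizable continuum model of toluene the barrier is 34.1 kcal/mol for the 3-chlorophenyl member and 36.9 kcal/mol for the difluoromethyl member: the two lie 2.8 kcal/mol apart, and the 3-chlorophenyl member has the lower barrier. The 3-chlorophenyl member's barrier moves by +0.1 kcal/mol from the gas phase to the conductor-like model of toluene, the difluoromethyl member's by -0.1 kcal/mol; the gap between the two, counted as the difluoromethyl member's barrier less the 3-chlorophenyl member's, changes from +3.0 kcal/mol to +2.8 kcal/mol, by 0.2 kcal/mol. Across 202 counted pairs of 157 reactions in this class, barriers move by 0.1 kcal/mol in the median, gaps by 0.1 kcal/mol, each taken without its sign; in eight of ten pairs the gap moves by 0.2 kcal/mol at most; counted over the 95 pairs whose gap is called in the gas phase: the same order in the conductor-like model of toluene in 93, the other order in none, too close to call in 2; this pair is among those counted. Should a further pair of this class come up, take the gap in the gas phase as the estimate of the gap in the conductor-like model of toluene, usually to within 0.2 kcal/mol; a single barrier moves no further here than a gap: 0.1 kcal/mol in the median against 0.1 kcal/mol; these numbers are on the change of medium alone, not on how true the continuum model is. Here the gap moves by 0.2 kcal/mol, which is within the allowance of 0.2 kcal/mol; the 3-chlorophenyl member has the lower barrier in the gas phase and in the conductor-like model of toluene alike: the order holds.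

How often such an estimate holds was counted on some computed cases of the class; for further cases it may hold less often.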